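At the reactant end of the path, before any bond has started to change, the molecule is `COCC[CH2:6][N+:8]#[C-:2]`. At the other end of the path stands `COCC[CH2:6][C:2]#[N:8]`.

The step drawn here, read from left to right, is a rearrangement of an isocyanide to a nitrile.

What is the reactant, atom by atom? Read from the open end of the chain, a methyl group sits on an oxygen atom, and that oxygen carries a row of three methylene groups. The row ends at C6. C6 is bonded to N8, and N8 is joined by a triple bond to C2, which closes the molecule. As drawn, N8 bears a positive formal charge and C2 a negative one, and the molecule as a whole is neutral.

What is the product, read the same way? The methyl group, the oxygen atom and the row of three methylene groups stand as they did, and the row still ends at C6. C6 is now bonded to C2, and C2 is joined by a triple bond to N8, which closes the molecule. No atom of the product bears a formal charge.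

Which bonds change between these two structures? C6-C2 forms. C6-N8 breaks. One bond of each kind is involved, and both of them are bonds of C6. The triple bond between C2 and N8 is drawn as a triple bond on both sides. In the reactant N8 stands between C6 and C2; in the product C2 stands between C6 and N8. No atom enters or leaves, so the two structures are isomers, and a single molecule makes the whole change.

What does the step bear at the reacting atoms? C6 is a methylene carbon: it carries two hydrogen atoms and is bonded to the next methylene group of the chain, with no branch on it. N8 has no substituent beyond C6 and C2. C2 has no substituent at all in the reactant, and C6 is its one substituent in the product.

Where does the oxygen stand? Two methylene groups lie between the oxygen atom and C6, and the methoxy group sits on neither of the reacting atoms nor next to them.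

At B3LYP-D3(BJ)/def2-SVP in the gas phase: electronic energies, counted from the minimum at the reactant end of the path; a bond's progress is the share made of its change in Wiberg bond order between the path's two ends. 43.3 kcal/mol is the barrier, -20.1 kcal/mol the reaction energy. At the saddle point C6-C2 measures 1.82 Å (bond order 0.54) and C6-N8 measures 1.88 Å (bond order 0.44). 54%: so far, on the mean, the two forming and breaking bonds have come at the saddle point; over 195 steps of the class, computed alike, the median is 61%, and the middle eight tenths run from 53% to 62%: this step lies at the lower edge of that span, within a point of its end. Beside two other classes computed alike, from the most downhill on, each with its median reaction energy and the median of how far the bonds have come at its saddle points: a 1,3-dipolar cycloaddition of an azomethine imine to an alkyne, 57 steps: -58.7 kcal/mol, 24%; this step's class, 195 steps: -19.3 kcal/mol, 61%; a 1,3-shift of a silyl group from nitrogen to oxygen, 46 steps: +9.2 kcal/mol, 51%. Eight of ten or more of the steps of this step's class keep within 8 points of its median; allow for as much on a next step of the class.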